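Start with the bonds that have to be made and broken, and read them off the labelled reaction: `C[CH-:2]/[NH+:8]=[N:3]\O.C[CH3:7]>>C[CH:2]([NH:8][NH:3]O)[CH2:7]C`. The class of this step gathers steps that start from two molecules, drawn from a public data set and recomputed at one level, in each of which, as here, a carbon-carbon bond forms, a hydrogen-nitrogen bond forms, a carbon-hydrogen bond breaks and a nitrogen-nitrogen double bond becomes a single bond. The class takes in which changing bonds share an atom and leaves out all else in a structure; in size the members go up to 9 non-hydrogen atoms.

Which bonds are they, by label? C2-C7 forms, N3-H7 forms, and C7-H7 breaks. You are looking at two molecules. The smaller one is ethane, `C[CH3:7]`: C7 is one of its two carbons, and H7 is one of the three hydrogens on C7. The other, `C[CH-:2]/[NH+:8]=[N:3]\O`, is a short open chain, so walk along it with me. C2 carries a methyl group, one hydrogen and a formal negative charge, and it is bonded to N8. N8 carries one hydrogen and a formal positive charge, and a drawn double bond joins it to N3. N3 carries a hydroxyl group and no hydrogen. Where on the chain do the new bonds arrive? C2 and N3 flank N8, so they arrive at either side of that nitrogen. And what is new in the product, `C[CH2:7][CH:2](C)[NH:8][NH:3]O`? C2 now bears an ethyl group, attached through C7, and N3 now bears the former H7 beside its hydroxyl group. Neither formal charge remains.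

B3LYP-D3(BJ)/def2-SVP, gas phase, for energies, geometries and harmonic frequencies alike; in this class two molecules meet at the saddle point, and both barriers count from the separated molecules. The zero-point energy is the vibrational energy left at absolute zero; the saddle point's share less the starting point's is added to the electronic barrier. In electronic energy the barrier is 45.9 kcal/mol, with zero-point energy 44.4 kcal/mol: this step's correction comes to -1.5 kcal/mol. 36 steps counted for the class: a median correction of -1.1 kcal/mol, four in five between -2.0 kcal/mol and -0.4 kcal/mol; this step's correction lies inside that range. An estimate for a further step of the class: its electronic barrier with 1.1 kcal/mol taken off, give or take 0.9 kcal/mol; at least four counted steps in five bear that out. What the median correction gives here, 44.8 kcal/mol, misses the computed 44.4 kcal/mol by 0.4 kcal/mol: inside the margin.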